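The forecaster in this case had in view the structures of the two partners, the bonds that change, the level and the medium, and it saw no number of the calculation. Neither the height of the step nor the lengths of the two bonds at the transition state can be read from the drawing. The step as drawn is `[N:4]12C[C@@H](c3nc(C)no3)N(CC2)CC1.O=C(NC)[CH2:7][Cl:6]>>N12CC[N+:4](C[C@H]1c1nc(C)no1)(CC2)[CH2:7]C(=O)NC.[Cl-:6]`. The step is a halide displacement at carbon by a tertiary amine.

In the substrate N4 is bonded to three carbons, and in the chloroacetamide C7 stands between the amide carbonyl carbon and Cl6. N4-C7 forms and C7-Cl6 breaks. Two neutral reactants give a cation and a chloride anion.

The forecaster reasoned that N4 would attack C7 from the back in a single substitution. It reasoned that the separation of charge, with nothing around to support it, should push the barrier up. The exposed lone pair of the tied-back bridgehead nitrogen should pull the barrier down, and the neighbouring amide carbonyl should activate C7. The forecaster expected the amide hydrogen to bend toward the departing chloride and ease the growing negative charge. The forecaster judged that these influences should enter one figure for the barrier. The forecaster pictured C7-Cl6 clearly stretched at the saddle point. It expected N4-C7 to stand somewhat beyond its final length.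

The origin of the structures and energies is the neural network potential OrbMol v2. The zero is the two partners' complex, with gas-phase electronic energy, unless noted.

For the height of the step, the calculation arrives at a barrier that comes to 27.6 kcal/mol. The blind forecast of 20.0 kcal/mol for the barrier lies 7.6 kcal/mol under the calculated value. The path started from one starting conformer.

Turning to geometry, the saddle point shows an angle N4-C7-Cl6 of 171° in the transition state. GFN2-xTB provided the Wiberg bond orders and the charges.

Take the carbon-chlorine bond. The reactant has C7-Cl6 measuring 1.79 Å in the path's first minimum, and the optimised transition state has C7-Cl6 of length 2.33 Å in the transition state. The guess of 2.32 Å for C7-Cl6 is 0.01 Å shorter than the calculated value. The same structure carries a C7-Cl6 bond order of 0.49.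

Now the nitrogen-carbon bond. The cation in the product has an N4-C7 separation of 1.50 Å in the path's last minimum. At the saddle point the computed structure has an N4-C7 bond order of 0.37 in the transition state and N4-C7 at 1.99 Å at the transition state. The guess of 2.02 Å for N4-C7 is 0.03 Å longer than the calculated value. The potential mimics ωB97M-V/def2-TZVPD.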